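The forecaster saw two drawn molecules, the product, the bonds that change, and the kind of energy asked for. It saw no geometry, no energy and no bond order from the calculation.

What do the drawings show? The reaction is `N[C:3](O)=[O:6].C[O:5][CH3:1]>>C[O:5][C:3](N)(O)[O:6][CH3:1]`, and partner A is `N[C:3](=[O:6])O`, which bears C3 and O6, and partner B is `C[O:5][CH3:1]`, which bears C1 and O5. O5 carries two methyl groups, and C1 is one of them. C3 carries an amino group, a hydroxyl group and the doubly bonded O6. In the product C3 is bonded to four heteroatoms. To get there, O5-C3 forms, C1-O6 forms and C1-O5 breaks, while C3-O6 drops to a single bond. The reacting atoms C1, O5, C3 and O6 close a ring of four atoms at the transition state.

How high should the barrier be? The forecaster reasoned that the methyl group would have to pass from one oxygen to the other inside this small ring. It expected that C1 could not lie in a straight line between the two oxygens, so the partial bonds should be poorly aligned. The forecaster judged the ether oxygen to be a weak nucleophile. It thought that the amino and hydroxyl groups would push electron density onto C3 and should make that carbon a poor target. The forecaster argued that the cost of giving up the carbonyl double bond would be repaid only once both new single bonds had grown in. From all this it expected a very high barrier.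

Where on the path should the transition state lie? The forecaster assumed that the product would be neither strongly stabilised nor strongly penalised against the reactants. It therefore expected a transition state near the middle of the path.

What lengths should the ring show? The forecaster pictured the breaking bond of the methyl group as clearly stretched but still interacting. It expected the new bond from the ether oxygen to the carbonyl carbon to be the tighter of the two, because the addition should run somewhat in front of the methyl shift.

Now the optimised saddle point. It has a single imaginary frequency of 681i cm-1, and the path has a single stage. The new bond to the carbonyl carbon comes out as O5-C3 at 1.56 Å at the transition state. On that distance, the forecast of 1.75 Å for O5-C3 came out 0.19 Å too long.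

The methyl carbon is next. The optimised structure has C1-O5 at 1.96 Å, against C1-O5 at 1.42 Å at the reactant end of the path. The blind forecast of 1.95 Å for C1-O5 at the transition state came out 0.01 Å too short, which counts as a hit. The other contact of the methyl carbon is found as C1-O6 at 2.04 Å.

How far have the bonds come? A convention is needed here: charges are IAO charges and bond orders are Wiberg bond orders in the IAO basis, at B3LYP-D3(BJ)/def2-SVP. By this measure O5-C3 stands at 72% of its change in bond order at the transition state, and C1-O6 stands at 44% of its change in bond order. For the breaking bond, C1-O5 stands at 56% of its change in bond order. Further, on average the three forming and breaking bonds stand at 57% of their change in bond order. As to the place of the saddle point on the path, the blind forecast that the transition state would be central holds: the transition state is central.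

What does it cost to reach this shape? For the energies, barriers are counted from the separated molecules; unless something else is named they are given in electronic energy, in the gas phase, at ωB97M-V/def2-TZVP//B3LYP-D3(BJ)/def2-SVP. The calculation splits the climb between the two molecules: the 36.3 kcal/mol of electronic energy to distort partner A, the 65.6 kcal/mol of electronic energy to distort partner B and the electronic interaction energy of -22.4 kcal/mol between them add up to the barrier of 79.5 kcal/mol in electronic energy above the separated molecules at B3LYP-D3(BJ)/def2-SVP in the gas phase.

How high, finally, is the barrier? The geometry was kept and the energy evaluated again, which yields an 85.2 kcal/mol barrier in electronic energy above the separated molecules at M06-2X/def2-TZVP//B3LYP-D3(BJ)/def2-SVP in the gas phase. The reference value is an 81.4 kcal/mol barrier in electronic energy above the separated molecules at ωB97M-V/def2-TZVP//B3LYP-D3(BJ)/def2-SVP in the gas phase. Against this number, the blind forecast of 58.0 kcal/mol for the barrier in electronic energy above the separated molecules at ωB97M-V/def2-TZVP//B3LYP-D3(BJ)/def2-SVP in the gas phase came out 23.4 kcal/mol too low.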